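Take your two starting molecules, the azide `C[Si](C)(C)[N:9]=[N+:5]=[N-:6]` and the alkene `COC(=O)O[CH:7]=[CH2:8]`, and read the labels with me. N9 carries the trimethylsilyl group, N5 is the central nitrogen and N6 is the terminal nitrogen. On the alkene, C7 carries the oxygen of the carbonate group and C8 is the methylene end. How can these two molecules join? In two ways, and the whole question lies in which carbon meets which nitrogen.

One way is the substituted carbon at terminal nitrogen path, drawn as `C[Si](C)(C)[N:9]=[N+:5]=[N-:6].COC(=O)O[CH:7]=[CH2:8]>>COC(=O)O[C@@H:7]1[N:6]=[N:5][N:9]([Si](C)(C)C)[CH2:8]1`. Here N9-C8 and N6-C7 are the new bonds, and the product is `COC(=O)O[C@H]1CN([Si](C)(C)C)N=N1`. The other way is the substituted carbon at substituted nitrogen path, drawn as `C[Si](C)(C)[N:9]=[N+:5]=[N-:6].COC(=O)O[CH:7]=[CH2:8]>>COC(=O)O[C@H:7]1[N:9]([Si](C)(C)C)[N:5]=[N:6][CH2:8]1`. Here N9-C7 and N6-C8 are the new bonds, and the product is `COC(=O)O[C@@H]1CN=NN1[Si](C)(C)C`.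

What do the two products share? Each holds a five-membered ring of three nitrogens and two carbons, and in each the old carbon-carbon double bond drops to a single bond, as does N9-N5. What differs is where the silyl nitrogen and the carbonate-bearing carbon end up relative to each other.

The gauge for the new bonds is the bond order: bond orders are Wiberg bond orders in the IAO basis, at B3LYP-D3(BJ)/def2-SVP. Now put your questions on the board. How far have the new bonds come at each transition state? Are the two bonds of a path equally far along? How high is each barrier from the shared zero?

Begin with the terminal nitrogen path. At its transition state the reacting atoms form a ring of five atoms, and N9-C8 at the transition state of the substituted carbon at terminal nitrogen path, 2.08 Å, and N6-C7, 2.10 Å, are about the same. How far along are they? The two forming bonds have made 40% of their change in bond order on average at the transition state of the substituted carbon at terminal nitrogen path. And is the pair balanced? At the transition state of the substituted carbon at terminal nitrogen path, N9-C8 and N6-C7 are about equally far along, with a synchronicity of 0.98 at the transition state of the substituted carbon at terminal nitrogen path.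

Now turn to the substituted nitrogen path, whose transition state also has a ring of five reacting atoms. Here N9-C7 at the transition state of the substituted carbon at substituted nitrogen path, 2.11 Å, is longer than N6-C8, 2.06 Å. As for progress, the two forming bonds have made 39% of their change in bond order on average at the transition state of the substituted carbon at substituted nitrogen path, and this saddle point has a synchronicity of 0.90 at the transition state of the substituted carbon at substituted nitrogen path. Where do the two saddle points stand between start and product? The transition state is early in both paths.

Now for the heights. Unless something else is named, barriers are counted from the separated molecules and given in electronic energy, in the gas phase, at ωB97M-V/def2-TZVP//B3LYP-D3(BJ)/def2-SVP. Put the two paths on that common zero, and going from the substituted carbon at terminal nitrogen path to the substituted carbon at substituted nitrogen path lowers the barrier in electronic energy above the separated molecules at ωB97M-V/def2-TZVP//B3LYP-D3(BJ)/def2-SVP in the gas phase by 3.2 kcal/mol, from 23.8 kcal/mol to 20.6 kcal/mol. Which path does the calculation favour? The substituted carbon at substituted nitrogen path is favoured over the substituted carbon at terminal nitrogen path, of the paths computed.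

Where do the two transition states differ? Start with the progress of the new bonds: the mean share of their change in bond order that the two forming bonds have made at the transition state of the substituted carbon at terminal nitrogen path, 40%, and that at the transition state of the substituted carbon at substituted nitrogen path, 39%, are about the same. Next take the balance between the two bonds of each path: the synchronicity at the transition state of the substituted carbon at terminal nitrogen path, 0.98, is larger than that at the transition state of the substituted carbon at substituted nitrogen path, 0.90.

What about the two ring products? Here the reaction energy in electronic energy between the separate, relaxed molecules of the two sides at ωB97M-V/def2-TZVP//B3LYP-D3(BJ)/def2-SVP in the gas phase on the substituted carbon at substituted nitrogen path, -30.2 kcal/mol, is lower than that on the substituted carbon at terminal nitrogen path, -24.8 kcal/mol. A second pair of barriers goes beside that gap, for you to weigh yourself: the barrier in electronic energy above the separated molecules at B3LYP-D3(BJ)/def2-SVP in the gas phase on the substituted carbon at substituted nitrogen path, 14.0 kcal/mol, is lower than that on the substituted carbon at terminal nitrogen path, 17.2 kcal/mol.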